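`CC[C:4]1=[CH:3][C@@H:5]2CC[C@H:6]1[C:2]2=[O:1]`

The ethyl group stands on C4, and C4 shares a double bond with C3, which carries one hydrogen. C5, next to C3, and C6, next to C4, are the bridgeheads; each bears one hydrogen, and two methylene groups link them. The carbonyl carbon C2, double-bonded to O1, spans C5 and C6. The reactant `CC[C:4]1=[CH:3][C@@H:5]2CC[C@H:6]1[C:2]2=[O:1]` is thus a six-membered ring crossed by a one-carbon carbonyl bridge. It goes over into `CC[C:4]1=[CH:6]CC[CH:5]=[CH:3]1` and carbon monoxide, `[C-:2]#[O+:1]`. C5-C2 and C6-C2 break, C5-C3 and C4-C6 rise to double bonds, and C3-C4 drops to a single bond.

The forecaster pictured a concerted extrusion of the carbonyl bridge. It reasoned that p-orbitals developing at C5 and C6 would overlap with the pi bond between C3 and C4 and ease the passage. The forecaster thought that the two stretching carbon-carbon sigma bonds should still demand thermal activation. The forecaster reasoned that a conjugated diene, a carbon-oxygen triple bond and relaxed bridgeheads should outweigh the loss of two single bonds and the carbonyl pi bond, but it was mistaken to count that pi bond as lost, since C2-O1 keeps it and gains a second. The forecaster expected the electronic energy of the reaction to be clearly downhill.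

To fix the terms: the level is ωB97M-V/def2-TZVP//B3LYP-D3(BJ)/def2-SVP in the gas phase and the energies are given in electronic energy, unless something else is named; a barrier is counted from the reactant at its lowest located minimum. For the climb to the saddle point, the calculation finds a barrier of 38.8 kcal/mol in electronic energy above the reactant at its lowest located minimum at ωB97M-V/def2-TZVP//B3LYP-D3(BJ)/def2-SVP in the gas phase. The blind forecast of 32.0 kcal/mol for the barrier in electronic energy above the reactant at its lowest located minimum at ωB97M-V/def2-TZVP//B3LYP-D3(BJ)/def2-SVP in the gas phase lies 6.8 kcal/mol under the calculated value. Between the two sides stands an 8.5 kcal/mol reaction energy in electronic energy between the separate, relaxed molecules of the two sides at ωB97M-V/def2-TZVP//B3LYP-D3(BJ)/def2-SVP in the gas phase. The blind forecast of -18.0 kcal/mol for the reaction energy in electronic energy between the separate, relaxed molecules of the two sides at ωB97M-V/def2-TZVP//B3LYP-D3(BJ)/def2-SVP in the gas phase lies 26.5 kcal/mol under the calculated value.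

The same saddle point carries other numbers once the kind of energy is changed. Zero-point energy enters first and yields a barrier of 36.2 kcal/mol in electronic energy with zero-point energy above the reactant at its lowest located minimum at ωB97M-V/def2-TZVP//B3LYP-D3(BJ)/def2-SVP in the gas phase. The following kind brings a barrier of 36.8 kcal/mol in enthalpy above the reactant at its lowest located minimum at ωB97M-V/def2-TZVP//B3LYP-D3(BJ)/def2-SVP in the gas phase. The enthalpy of activation is the difference in enthalpy between the saddle point and the reactant, vibrational and thermal energy included. Next in line comes a barrier of 35.2 kcal/mol in free energy (harmonic, 1 atm) above the reactant at its lowest located minimum at ωB97M-V/def2-TZVP//B3LYP-D3(BJ)/def2-SVP in the gas phase. A separate treatment of the low modes yields a barrier of 35.6 kcal/mol in free energy (low modes after Grimme, 1 atm) above the reactant at its lowest located minimum at ωB97M-V/def2-TZVP//B3LYP-D3(BJ)/def2-SVP in the gas phase. The choice of standard state remains, and there the calculation has a barrier of 35.2 kcal/mol in free energy (harmonic, 1 M) above the reactant at its lowest located minimum at ωB97M-V/def2-TZVP//B3LYP-D3(BJ)/def2-SVP in the gas phase and a barrier of 35.6 kcal/mol in free energy (low modes after Grimme, 1 M) above the reactant at its lowest located minimum at ωB97M-V/def2-TZVP//B3LYP-D3(BJ)/def2-SVP in the gas phase.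

The geometries can also stay fixed while the method changes: the barrier in electronic energy above the reactant at its lowest located minimum in the gas phase, always with the saddle point and the minima on both sides as optimised at B3LYP-D3(BJ)/def2-SVP, comes to 34.9 kcal/mol at B3LYP-D3(BJ)/def2-SVP, 31.9 kcal/mol at B3LYP-D3(BJ)/def2-TZVP, 39.5 kcal/mol at PBE0-D3(BJ)/def2-TZVP, 40.7 kcal/mol at ωB97X-D/6-311+G(d,p) and 38.8 kcal/mol at ωB97M-V/def2-TZVP. Taken one at a time, set against B3LYP-D3(BJ)/def2-SVP, B3LYP-D3(BJ)/def2-TZVP//B3LYP-D3(BJ)/def2-SVP lowers the barrier, counted from the reactant at its lowest located minimum, by 3.0 kcal/mol, both in electronic energy in the gas phase. In the same comparison, set against B3LYP-D3(BJ)/def2-SVP, PBE0-D3(BJ)/def2-TZVP//B3LYP-D3(BJ)/def2-SVP raises the barrier, counted from the reactant at its lowest located minimum, by 4.6 kcal/mol, both in electronic energy in the gas phase, and set against B3LYP-D3(BJ)/def2-SVP, ωB97X-D/6-311+G(d,p)//B3LYP-D3(BJ)/def2-SVP raises the barrier, counted from the reactant at its lowest located minimum, by 5.8 kcal/mol, both in electronic energy in the gas phase.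

Continuum media come last. For the first medium, going from the gas phase to a conductor-like polarizable continuum model of toluene at B3LYP-D3(BJ)/def2-SVP, in electronic energy, raises the barrier, counted from the reactant at its lowest located minimum, by 1.1 kcal/mol, and going from the gas phase to the SMD (solvation model based on density) continuum model of toluene at B3LYP-D3(BJ)/def2-SVP, in electronic energy, raises the barrier, counted from the reactant at its lowest located minimum, by 2.3 kcal/mol. For the second, going from the gas phase to a conductor-like polarizable continuum model of acetonitrile at B3LYP-D3(BJ)/def2-SVP, in electronic energy, raises the barrier, counted from the reactant at its lowest located minimum, by 2.0 kcal/mol, and going from the gas phase to the SMD (solvation model based on density) continuum model of acetonitrile at B3LYP-D3(BJ)/def2-SVP, in electronic energy, raises the barrier, counted from the reactant at its lowest located minimum, by 3.1 kcal/mol.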